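The forecaster thought at once of a ring closure that should cost a great deal. Its starting point was the drawn reaction, `C[C:3](C)=[N:8][N:1]=[CH2:7]>>C[C:3]1(C)[N+:1]([CH2-:7])=[N:8]1`.

What do the structures say on their own? In `[CH2:7]=[N:1][N:8]=[C:3](C)C` two carbon-nitrogen double bonds are joined through the single bond between N8 and N1. C3 carries two methyl groups, and C7 is a bare methylene end. In `[CH2-:7][N+:1]1=[N:8][C:3]1(C)C` C3, N1 and N8 make up a ring of three atoms. C3-N1 forms. C3-N8 and C7-N1 each drop to a single bond, and N1-N8 rises to a double bond. N1 bears a formal positive charge and C7 a formal negative one.

How high would the climb be? The forecaster reasoned that the conjugation of the open chain would have to be given up. It reasoned that the small ring would be costly to build, and that the charges would have to be pulled apart. The forecaster argued that the methylene end has no substituent that could steady a negative charge. It thought that the methyl groups might help a developing positive character at the carbon end, but it expected no gain that would make up for the costs. On that reasoning the barrier was expected to be large.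

Where along the path would the saddle point lie? The forecaster assumed that a closure with so costly a product should have a transition state that looks like that product. It expected the point to come late.

How long would the new bond be there? The forecaster reasoned that a late closure should already have a developed partial bond between carbon and nitrogen. It guessed a distance somewhat beyond that of the finished single bond.

Now to the calculation, and the geometry comes before the energy. The reacting atoms form the ring of three atoms at the saddle point, and the calculation gives a single imaginary frequency of 519i cm-1. As for the course of the closure, the path runs in one stage. For the new bond the calculation gives C3-N1 at 1.73 Å at the transition state, and then C3-N1 at 1.43 Å at the product end of the path.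

How far has the bonding changed at that point? A word on terms is needed: by bond order is meant the Wiberg bond order in the IAO basis, by charge the IAO charge, at B3LYP-D3(BJ)/def2-SVP. The calculation gives a C3-N1 bond order of 0.53 at the transition state, and C3-N1 has covered 56% of the way to its product bond order. Beside it stand a C3-N8 bond order of 1.23 and a C7-N1 bond order of 1.67.

What happens to the charges on the two atoms that join? The calculation finds C3 with a charge of 0.18 e at the reactant end of the path and N1 with a charge of -0.15 e. At the saddle point it finds C3 with a charge of 0.28 e at the transition state and N1 with a charge of -0.01 e.

What does the closure cost? For what comes next, energies are given in electronic energy at M06-2X/def2-TZVP//B3LYP-D3(BJ)/def2-SVP in the gas phase, unless something else is named, and a barrier is counted from the minimum at the reactant end of the path. The calculation gives a barrier of 54.8 kcal/mol in electronic energy above the minimum at the reactant end of the path at M06-2X/def2-TZVP//B3LYP-D3(BJ)/def2-SVP in the gas phase. For the whole step it gives a reaction energy of 34.7 kcal/mol in electronic energy between the minima at the two ends of the path at M06-2X/def2-TZVP//B3LYP-D3(BJ)/def2-SVP in the gas phase.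

The verdicts go item by item. On the length of the new bond: the blind forecast of 1.95 Å for C3-N1 at the transition state came out 0.22 Å too long. On the place of the saddle point: the blind forecast that the transition state would be late does not hold: the transition state is central. On the height of the climb: the blind forecast of 45.0 kcal/mol for the barrier in electronic energy above the minimum at the reactant end of the path at M06-2X/def2-TZVP//B3LYP-D3(BJ)/def2-SVP in the gas phase came out 9.8 kcal/mol too low.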